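`c1coc([C:6]#[C:4][CH2:7][O:1][CH:5]=[CH2:9])c1>>c1coc([C:6]([CH2:9][CH:5]=[O:1])=[C:4]=[CH2:7])c1`

`Cl[C:6]#[C:4][CH2:7][O:1][CH:5]=[CH2:9]>>Cl[C:6]([CH2:9][CH:5]=[O:1])=[C:4]=[CH2:7]`

As drawn, from left to right, either reaction is a propargyl Claisen-type [3,3]-sigmatropic rearrangement to an allene.

The single change between the two structures is the group on C6: a furan ring, bonded through the ring carbon next to its oxygen, in the 2-furyl member, and a chlorine atom in the chloro member. Every other atom is common to both reactants. Each reactant is an ether. O1 carries a vinyl group, C5 and C9, on one side and, on the other, the methylene carbon C7, which is bonded to C4 of the alkyne C4-C6. These atoms make a chain of six, running C9, C5, O1, C7, C4, C6, and in both reactions its two ends join: C9-C6 forms and O1-C7 breaks. Along the chain, C5-O1 rises to a double bond, C9-C5 drops to a single bond, C7-C4 rises to a double bond, and C4-C6, a triple bond in the reactant, is a double bond in the product. The varied group sits directly on a reacting atom, C6, one end of the new bond. Each product is an allene, C7, C4 and C6, whose C6 carries the varied group and the methylene carbon C9, and C9 is bonded to the aldehyde carbon C5.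

Electronic energy and the level B3LYP-D3(BJ)/def2-SVP apply to every barrier here; one set of geometries, from the gas phase, serves both media; no lower barrier is named where the two lie within 1.0 kcal/mol; a barrier means, for both members, the height above the reactant at its lowest located minimum.

In the gas phase the barrier is 28.3 kcal/mol for the 2-furyl member and 27.2 kcal/mol for the chloro member; the chloro member's is the lower by 1.1 kcal/mol.

In a conductor-like polarizable continuum model of toluene one finds a barrier of 28.5 kcal/mol for the 2-furyl member and of 26.8 kcal/mol for the chloro member; the chloro member's is the lower by 1.7 kcal/mol.

With the change of medium the 2-furyl member's barrier moves by +0.2 kcal/mol and the chloro member's by -0.4 kcal/mol; with its sign, as the chloro member's barrier less the 2-furyl member's, the gap reads -1.1 kcal/mol and then -1.7 kcal/mol: a move of 0.6 kcal/mol.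

For the 80 pairs counted in this class, which 55 reactions make up, a gap moves by 0.2 kcal/mol in the median where a barrier moves by 0.3 kcal/mol (sizes alone), and by 0.3 kcal/mol or less in eight pairs of ten; the order that is called in the gas phase, in 65 pairs, stands in the conductor-like model of toluene in 65, is turned round in none and is too close to call in none; this pair is one of those counted.

If a further pair of this class is in question, take the gap in the gas phase as the estimate of the gap in the conductor-like model of toluene, usually to within 0.3 kcal/mol; the barriers themselves move somewhat further: 0.3 kcal/mol in the median against 0.2 kcal/mol, less than twice as far; these numbers are on the change of medium alone, not on how true the continuum model is.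

This pair's own move of the gap, 0.6 kcal/mol, lies beyond the 0.3 kcal/mol that covers eight cases of ten; the order of the two holds, with the chloro member the lower in the gas phase as in the conductor-like model of toluene.

How often such an estimate holds was counted on some computed cases of the class; for further cases it may hold less often.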